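`CC[C:8]([CH:2]=[CH2:3])=[CH2:9].N#C[C:7](C#N)=[CH2:5]`

C8 carries the ethyl group and is bonded to C2 and C9. C7 carries two cyano groups and is double-bonded to the bare methylene carbon C5. C3 and C9 are the methylene ends of the other molecule. The reaction as drawn is `CC[C:8]([CH:2]=[CH2:3])=[CH2:9].N#C[C:7](C#N)=[CH2:5]>>CC[C:8]1=[CH:2][CH2:3][CH2:5][C:7](C#N)(C#N)[CH2:9]1`.

As drawn, from left to right, this step is a Diels-Alder reaction.

What has to change? C3-C5 forms and C9-C7 forms, so a six-membered ring closes. C2-C8 rises to a double bond. C3-C2 drops to a single bond, C8-C9 drops to a single bond and C5-C7 drops to a single bond.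

What would one expect before any number? The forecaster reasoned that trading two pi bonds for two sigma bonds in a six-membered ring should be strongly downhill. The forecaster judged that the two cyano groups make their alkene very poor in electrons. It reasoned that the ethyl group on C8 raises the donor ability of its molecule. A small frontier-orbital gap and a low barrier would be expected from this pair.

How high is the barrier? Energies are given in electronic energy at ωB97M-V/def2-TZVP//B3LYP-D3(BJ)/def2-SVP in the gas phase and a barrier is counted from the separated molecules, unless something else is named. The climb to the saddle point comes out as a barrier of 13.0 kcal/mol at ωB97M-V/def2-TZVP//B3LYP-D3(BJ)/def2-SVP in the gas phase, in electronic energy, above the separated molecules. The blind forecast of 14.0 kcal/mol for the barrier in electronic energy above the separated molecules at ωB97M-V/def2-TZVP//B3LYP-D3(BJ)/def2-SVP in the gas phase proved 1.0 kcal/mol too high, which counts as a hit.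

Does the kind of energy matter? Zero-point energy is the vibrational energy that a molecule keeps even at absolute zero. Including it, the calculation has a barrier of 14.4 kcal/mol at ωB97M-V/def2-TZVP//B3LYP-D3(BJ)/def2-SVP in the gas phase, in electronic energy with zero-point energy, above the separated molecules. Enthalpy brings a barrier of 14.0 kcal/mol at ωB97M-V/def2-TZVP//B3LYP-D3(BJ)/def2-SVP in the gas phase, in enthalpy, above the separated molecules. Free energy shows a barrier of 25.4 kcal/mol at ωB97M-V/def2-TZVP//B3LYP-D3(BJ)/def2-SVP in the gas phase, in free energy (harmonic, 1 atm), above the separated molecules. The treatment of the low modes leads to a barrier of 27.0 kcal/mol at ωB97M-V/def2-TZVP//B3LYP-D3(BJ)/def2-SVP in the gas phase, in free energy (low modes after Grimme, 1 atm), above the separated molecules. A change of standard state then gives a barrier of 25.1 kcal/mol at ωB97M-V/def2-TZVP//B3LYP-D3(BJ)/def2-SVP in the gas phase, in free energy (low modes after Grimme, 1 M), above the separated molecules.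

From where is the climb counted? A second count puts the saddle point at a barrier of 16.5 kcal/mol at ωB97M-V/def2-TZVP//B3LYP-D3(BJ)/def2-SVP in the gas phase, in electronic energy, above the complex of the two partners. The last kind of energy, from the same complex, has a barrier of 18.5 kcal/mol at ωB97M-V/def2-TZVP//B3LYP-D3(BJ)/def2-SVP in the gas phase, in free energy (low modes after Grimme, 1 M), above the complex of the two partners.

Where does the step lead? The path closes with a -40.2 kcal/mol reaction energy at ωB97M-V/def2-TZVP//B3LYP-D3(BJ)/def2-SVP in the gas phase, in electronic energy, between the minima at the two ends of the path. The geometry method shows a -36.1 kcal/mol reaction energy at B3LYP-D3(BJ)/def2-SVP in the gas phase, in electronic energy, between the minima at the two ends of the path. The free molecules show a -49.0 kcal/mol reaction energy at ωB97M-V/def2-TZVP//B3LYP-D3(BJ)/def2-SVP in the gas phase, in electronic energy, between the separate, relaxed molecules of the two sides. The blind forecast of -40.0 kcal/mol for the reaction energy in electronic energy between the separate, relaxed molecules of the two sides at ωB97M-V/def2-TZVP//B3LYP-D3(BJ)/def2-SVP in the gas phase proved 9.0 kcal/mol too high.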